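In the reaction `C/[N:1]=[CH:4]/[CH:8]=[C:9](/c1ccccc1F)[CH3:2]>>C[NH:1]/[CH:4]=[CH:8]\[C:9](c1ccccc1F)=[CH2:2]`, a methyl group sits on N1, which is joined by a double bond to C4. C4 and C8 each bear one hydrogen, and C8 is joined by a double bond to C9. C9 carries two groups, an ortho-fluorophenyl ring and the methyl carbon C2, and C2 holds H2 among its three hydrogens. As drawn, from left to right, this step is a [1,5] sigmatropic shift of hydrogen from a methyl group, cis to the imine carbon and facing the lone pair of nitrogen, to the nitrogen of a 1-azadiene, giving a dienamine. The H2-C2 bond breaks and the H2-N1 bond forms across the chain of atoms C2, C9, C8, C4 and N1. C2-C9 rises to a double bond, C9-C8 drops to a single bond, C8-C4 rises to a double bond, and C4-N1 drops to a single bond. In the product, N1 bears the former H2, its methyl group and C4, while C2 is a methylene end on C9. Geometries from B3LYP-D3(BJ)/def2-SVP; on them electronic energies in the gas phase, barriers from the reactant at its lowest located minimum. At B3LYP-D3(BJ)/def2-SVP this step's barrier is 25.8 kcal/mol, at ωB97M-V/def2-TZVP 30.7 kcal/mol: a move by +4.9 kcal/mol. The median move among 193 steps of its class computed alike is +4.1 kcal/mol; eight of ten of those steps lie between +3.4 kcal/mol and +4.7 kcal/mol: this step lies over the upper end of that span. In eight of ten or more of these steps the class's median, added to the barrier at B3LYP-D3(BJ)/def2-SVP, gave the barrier at ωB97M-V/def2-TZVP to within 0.7 kcal/mol: on a next step of the class computed alike allow for that much. With no median added, this step's two barriers, 25.8 kcal/mol and 30.7 kcal/mol, are 4.9 kcal/mol apart; with the median added the sum reads 29.9 kcal/mol and misses by 0.8 kcal/mol: outside the allowance. The 193 steps counted include this step.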